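The forecaster saw the two structures, the bonds that change, the level and the medium, and it saw no number of the calculation. As drawn, from left to right, this step is a transfer of two hydrogens from an amine borane to a carbonyl group. Partner A is `[BH3-:3][NH3+:4]`, which bears N4, B3, H4 and H3, and partner B is `COc1ccccc1[C:6](C)=[O:7]`, which bears C6 and O7. In partner A, N4 carries H4 and B3 carries H3, and N4 and B3 are bonded to each other. In partner B, O7 is double-bonded to C6, and C6 bears a methyl group and an aromatic ring with a methoxy group in the ortho position. Two bonds form, H4-O7 and H3-C6, and two break, H4-N4 and B3-H3, while C6-O7 drops to a single bond.

The forecaster reasoned that with no catalyst present the whole cost of polarizing the carbonyl group and breaking the B3-H3 bond would be paid in one step. It expected the bimolecular association to add an entropic penalty. Conjugation with the aromatic ring should lower the electrophilicity of C6, and the ortho methoxy group should soften the carbonyl group further. The forecaster concluded that the barrier would sit toward the upper end for uncatalysed transfers of this kind. The forecaster reasoned that the hydride would lead, since bonds from boron to hydrogen should be long and weak next to bonds from nitrogen to hydrogen. It argued that negative charge on oxygen would have to build before the proton could arrive. The forecaster expected B3-H3 to be clearly stretched at the transition state, and it expected H4-N4 to be only modestly lengthened. The forecaster concluded that a hydride partly transferred and a proton just starting would make the transition state central along the combined coordinate.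

For the energies that come next, barriers are counted from the separated molecules; unless something else is named they are given in free energy (harmonic, 1 M), in the gas phase, at PBE0-D3(BJ)/def2-TZVP//B3LYP-D3(BJ)/def2-SVP. The path runs in one stage, through a saddle point with a single imaginary frequency of 875i cm-1. In the calculation, on the geometries optimised at B3LYP-D3(BJ)/def2-SVP, the saddle point's and those of the minima on both sides, the barrier in free energy (harmonic, 1 M) above the separated molecules in the gas phase comes to 9.6 kcal/mol at B3LYP-D3(BJ)/def2-SVP, 12.7 kcal/mol at B3LYP-D3(BJ)/def2-TZVP, 13.5 kcal/mol at M06-2X/6-31G(d), 6.8 kcal/mol at PBE0-D3(BJ)/def2-SVP and 9.2 kcal/mol at PBE0-D3(BJ)/def2-TZVP. The blind forecast of 30.0 kcal/mol for the barrier in free energy (harmonic, 1 M) above the separated molecules at PBE0-D3(BJ)/def2-TZVP//B3LYP-D3(BJ)/def2-SVP in the gas phase came out 20.8 kcal/mol too high. The step as a whole comes with a reaction energy of -16.8 kcal/mol in free energy (harmonic, 1 M) between the separate, relaxed molecules of the two sides at PBE0-D3(BJ)/def2-TZVP//B3LYP-D3(BJ)/def2-SVP in the gas phase.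

What the saddle point costs the two molecules appears in their distortion: the electronic distortion energy of partner B at B3LYP-D3(BJ)/def2-SVP in the gas phase, 15.4 kcal/mol, is smaller than that of partner A, 21.5 kcal/mol. Opposite this stands an electronic interaction energy of -35.3 kcal/mol between the two distorted partners at the transition state at B3LYP-D3(BJ)/def2-SVP in the gas phase. Between the frontier orbitals, the gap from the HOMO of partner B to the LUMO of partner A at B3LYP-D3(BJ)/def2-SVP, 6.6 eV, is larger than the gap from the HOMO of partner A to the LUMO of partner B at B3LYP-D3(BJ)/def2-SVP, 5.9 eV. Bond orders are Wiberg bond orders in the IAO basis and charges are IAO charges, at B3LYP-D3(BJ)/def2-SVP. Partner A has given up 0.23 e of charge at the transition state, and partner B has taken up 0.23 e of charge at the transition state. The boron end has B3 with a charge of -0.35 e at the reactant end of the path and B3 with a charge of -0.17 e at the transition state. The oxygen end has O7 with a charge of -0.45 e at the reactant end of the path and O7 with a charge of -0.55 e at the transition state.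

On the nitrogen side, the optimised structures have H4-N4 measuring 1.03 Å at the reactant end of the path and H4-N4 measuring 1.17 Å at the transition state. The forecast of 1.12 Å for H4-N4 came out 0.05 Å too short, which counts as a hit. At boron, the path has B3-H3 measuring 1.23 Å at the reactant end of the path and B3-H3 measuring 1.35 Å at the transition state. The forecast of 1.38 Å for B3-H3 came out 0.03 Å too long, which counts as a hit. The new bonds at the saddle point have H4-O7 measuring 1.32 Å and H3-C6 measuring 1.42 Å. The product end has H4-O7 measuring 0.97 Å at the product end of the path and H3-C6 measuring 1.10 Å.

The bond orders come next. The bond order of H4-N4 at the transition state, 0.57, and that of B3-H3, 0.54, are about the same. The bond order of H3-C6 at the transition state, 0.39, is larger than that of H4-O7, 0.32. The two remaining bonds show a C6-O7 bond order of 1.33 at the transition state and a B3-N4 bond order of 0.92. H4-N4 stands at 33% of its change in bond order, and H4-O7 stands at 34% of its change in bond order. B3-H3 stands at 45% of its change in bond order, and H3-C6 stands at 42% of its change in bond order. H4-O7 and H4-N4 are about equally far along at the transition state, and B3-H3 and H3-C6 are about equally far along at the transition state. The four forming and breaking bonds have made 38% of their change in bond order on average at the transition state, with a synchronicity of 0.91 at the transition state. The blind forecast that the transition state would be central does not hold: the saddle point is early.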